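Take a look at the drawn reaction, class: `CC(C)[C@H:9](C(=O)O)N1C(=S)S/C(C1=O)=C\c1ccc(O)cc1.c1cc2C(=O)[N:1](C(c2cc1)=O)[O:6]>>Oc1ccc(/C=C2\SC(=S)N([C:9](C(C)C)C(=O)O)C2=O)cc1.c1ccc2C(=O)[N:1](C(c2c1)=O)[OH:6]`. What do you see on the left? H9 sits on C9, and C9 also bears an isopropyl group, a carboxylic acid group and the nitrogen of a five-membered ring. That ring holds a sulfur atom, a carbonyl group and a thiocarbonyl group, and it carries a hydroxyphenyl group on an outer double bond. The partner, the phthalimide oxyl, has O6 on N1 and no hydrogen on O6. And on the right? The former H9 now sits on O6, and C9 bears no hydrogen. So C9-H9 breaks and H9-O6 forms. As drawn, the step is a hydrogen atom transfer to the phthalimide N-oxyl radical.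

What can you say from the drawings alone? The forecaster was shown the structures, the bonds that change, the method and what was asked, but no number. It reasoned that the radical at C9 would be tertiary and stabilised by both neighbours, which should weaken the bond to H9. It expected that stabilisation to be limited, because the ring nitrogen would be a poor donor and the isopropyl group and the ring would resist a planar arrangement. The forecaster argued that the electrophilic oxyl would prefer a hydridic hydrogen, and that the electron-withdrawing groups on C9 would give little help. The forecaster judged that approach to C9 would be hindered. From these points it inferred a value for the barrier. It also expected a roughly thermoneutral transfer and a transition state close to central. The forecaster reasoned that H9 should lie a little nearer O6 in absolute distance because it thought the oxygen-hydrogen bond intrinsically the shorter of the two.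

One note on the energies: counting starts at the complex of both partners, in gas-phase electronic energy. The source of both energies and geometries is a neural network potential named OrbMol v2. The potential was fitted to ωB97M-V/def2-TZVPD. A small network taught on like steps at the potential's target DFT level corrected each electronic energy.

How high is the climb? The calculation arrives at a 32.4 kcal/mol barrier. The blind guess of 15.0 kcal/mol for the barrier was 17.4 kcal/mol too low. The step as a whole comes with a 4.2 kcal/mol reaction energy between the path's two minima, with the products together as one complex. At this level and between these minima, the step is more uphill than the roughly thermoneutral transfer that the forecaster expected. Just one starting conformer and arrangement of the partners was followed.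

What about the geometry? On the oxyl side you read N1-O6 at 1.25 Å at the reactant end, N1-O6 at 1.31 Å at the saddle point and N1-O6 at 1.36 Å at the end of the path. For the breaking bond, the computed structures have C9-H9 measuring 1.09 Å at the reactant end of the path and C9-H9 at 1.39 Å in the transition state. The guess of 1.30 Å for C9-H9 turned out 0.09 Å too short. And the forming bond? Here you find an H9-O6 length of 0.99 Å at the end of the path and H9-O6 at 1.19 Å at the saddle. The forecast of 1.23 Å for H9-O6 ended up 0.04 Å too long. Electronic energies include no zero-point energy, and a hydrogen moves in this step. Not drawn is a hydrogen bond at the end, from the former H9 to a carbonyl oxygen (two bonds from C9). A hydrogen bond that is not drawn joins a hydroxyl hydrogen that stays on its atom to a carbonyl oxygen (two bonds from N1) at the start and at the end.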